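Start with the groups in `[CH:1]#[N+:8][S-:6].CN(c1ccccc1)[C:3]#[N:2]>>CN(c1ccccc1)[c:3]1[s:6][n:8][cH:1][n:2]1`. C1 carries a single hydrogen and is tied to N8, and N8 carries S6, which ends the chain with a negative formal charge beside the positive one on N8. In the partner, C3 carries the nitrogen that holds a methyl and a phenyl group, and N2 ends the cyano group. Two bonds form, C1-N2 and S6-C3. The product holds a five-membered ring.

As drawn, from left to right, this step is a 1,3-dipolar cycloaddition of a nitrile sulfide to a nitrile.

How high is the climb to the saddle point of this step? One saddle point can carry several correct numbers, so which of them is meant by the barrier? Unless something else is named, an energy here is an electronic energy at ωB97M-V/def2-TZVP on geometries from B3LYP-D3(BJ)/def2-SVP in the gas phase, and a barrier is counted from the separated molecules. The calculation finds a barrier in electronic energy above the separated molecules at ωB97M-V/def2-TZVP//B3LYP-D3(BJ)/def2-SVP in the gas phase that comes to 9.5 kcal/mol.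

What does the number become when the kind of energy changes? The zero-point term brings a barrier in electronic energy with zero-point energy above the separated molecules at ωB97M-V/def2-TZVP//B3LYP-D3(BJ)/def2-SVP in the gas phase that comes to 10.7 kcal/mol.

Enthalpy is the next kind to ask about. The enthalpy of activation is the difference in enthalpy between the saddle point and the separated molecules. For this step the saddle point has a barrier in enthalpy above the separated molecules at ωB97M-V/def2-TZVP//B3LYP-D3(BJ)/def2-SVP in the gas phase that comes to 10.0 kcal/mol.

How high does the saddle point stand in free energy? Here the step has a barrier in free energy (harmonic, 1 atm) above the separated molecules at ωB97M-V/def2-TZVP//B3LYP-D3(BJ)/def2-SVP in the gas phase that comes to 21.2 kcal/mol. What do the low modes do to that number? Their treatment gives a barrier in free energy (low modes after Grimme, 1 atm) above the separated molecules at ωB97M-V/def2-TZVP//B3LYP-D3(BJ)/def2-SVP in the gas phase that comes to 22.1 kcal/mol.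

The standard state remains to be settled. The harmonic treatment now gives a barrier in free energy (harmonic, 1 M) above the separated molecules at ωB97M-V/def2-TZVP//B3LYP-D3(BJ)/def2-SVP in the gas phase that comes to 19.3 kcal/mol. The low-mode treatment gives a barrier in free energy (low modes after Grimme, 1 M) above the separated molecules at ωB97M-V/def2-TZVP//B3LYP-D3(BJ)/def2-SVP in the gas phase that comes to 20.2 kcal/mol.

What happens when the structures stay fixed and the method changes? Side by side, the barrier in electronic energy above the separated molecules in the gas phase, always with the saddle point and the minima on both sides as optimised at B3LYP-D3(BJ)/def2-SVP, comes to 5.3 kcal/mol at B3LYP-D3(BJ)/def2-SVP, 8.0 kcal/mol at B3LYP-D3(BJ)/def2-TZVP, 9.0 kcal/mol at ωB97X-D/def2-SVP and 9.5 kcal/mol at ωB97M-V/def2-TZVP. Two of these levels can also be set against the one that made the geometries. In one case, going from B3LYP-D3(BJ)/def2-SVP to B3LYP-D3(BJ)/def2-TZVP//B3LYP-D3(BJ)/def2-SVP, in electronic energy in the gas phase, raises the barrier, counted from the separated molecules, by 2.7 kcal/mol. In the other, going from B3LYP-D3(BJ)/def2-SVP to ωB97X-D/def2-SVP//B3LYP-D3(BJ)/def2-SVP, in electronic energy in the gas phase, raises the barrier, counted from the separated molecules, by 3.7 kcal/mol.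

Where does the step lead? The step shows a -57.7 kcal/mol reaction energy in electronic energy between the minima at the two ends of the path at ωB97M-V/def2-TZVP//B3LYP-D3(BJ)/def2-SVP in the gas phase. It also shows a -51.8 kcal/mol reaction energy in electronic energy between the minima at the two ends of the path at B3LYP-D3(BJ)/def2-SVP in the gas phase.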